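`C1COC(/[CH:8]=[CH:7]\[CH2:4][O:3][C:2]#[N:6])O1>>C1COC([C@@H:8]([N:6]=[C:2]=[O:3])[CH:7]=[CH2:4])O1`

`CC(C)O/[CH:8]=[CH:7]\[CH2:4][O:3][C:2]#[N:6]>>CC(C)O[C@@H:8]([CH:7]=[CH2:4])[N:6]=[C:2]=[O:3]`

One class holds both reactions shown: taken from left to right as drawn, either one is a [3,3]-sigmatropic rearrangement of an allylic cyanate or thiocyanate to an isocyanate or isothiocyanate.

Both reactions share one reacting chain, which runs from the cyano group through O3 and the methylene carbon C4 to the double bond C7-C8. On the left-hand side of the 1,3-dioxolan-2-yl member and of the isopropoxy member alike stands an allylic cyanate, with O3 bonded to C2 and to C4. On the right-hand side stands an isocyanate: N6 is bonded to C8, and C7 carries a terminal methylene carbon, C4. In both members N6-C8 forms and O3-C4 breaks. C2-O3 and C4-C7 each rise to a double bond, C7-C8 drops to a single bond, and N6-C2, triple on the left-hand side, is double on the right-hand side. The one group that is changed stands on C8. In the 1,3-dioxolan-2-yl member it is a five-membered ring with two oxygens, joined to C8 through the ring carbon between them; in the isopropoxy member it is an isopropyl group joined to C8 through oxygen. On both sides of each reaction the group sits directly on C8, an atom whose bonds change.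

Lower means more negative or less positive, and a lower member is named only where the two differ by more than 1.0 kcal/mol; neither the level nor the medium changes: each number is a reaction energy at B3LYP-D3(BJ)/def2-SVP in the gas phase; both reaction energies are defined alike: the difference between the reactant and the product, each at its lowest located minimum, with the left-hand side subtracted; the same structures, optimised at B3LYP-D3(BJ)/def2-SVP, are used for both kinds of energy, and the harmonic frequencies come from that level; in the free energies the temperature is 298.15 K and each molecule is an ideal gas at 1 atm.

In electronic energy the 1,3-dioxolan-2-yl member shows a reaction energy of -30.5 kcal/mol, the isopropoxy member one of -25.0 kcal/mol; the two differ by 5.5 kcal/mol, with the 1,3-dioxolan-2-yl member the lower.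

For the reaction energy in free energy the calculation returns -31.6 kcal/mol for the 1,3-dioxolan-2-yl member and -25.6 kcal/mol for the isopropoxy member; the difference comes to 6.0 kcal/mol, and the lower value belongs to the 1,3-dioxolan-2-yl member.

Subtracting the 1,3-dioxolan-2-yl member's reaction energy from the isopropoxy member's gives the energy of a formal exchange: the isopropoxy member's reaction forwards, the 1,3-dioxolan-2-yl member's backwards.

As the kind of energy changes, the 1,3-dioxolan-2-yl member's reaction energy shifts by -1.1 kcal/mol, the isopropoxy member's by -0.6 kcal/mol; the difference reads +5.5 kcal/mol in electronic energy and +6.0 kcal/mol in free energy and so changes by 0.5 kcal/mol.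

For 205 pairs from 147 reactions of the class, the median shift of a reaction energy is 0.6 kcal/mol in size, the median change of a difference 0.7 kcal/mol; eight in ten differences change by 1.3 kcal/mol or less; 151 pairs can be ranked in electronic energy, and in free energy the ranking is unchanged in 121, reversed in none and lost, as too close, in 30; this pair is part of that count.

For one more pair from the class, take the difference in free energy to be its value in electronic energy: within 1.3 kcal/mol of that value eight times out of ten; the lower member stays the lower in 121 of 151 pairs that can be ranked; here the difference is no steadier than a single reaction energy, whose median shift is 0.6 kcal/mol against 0.7 kcal/mol; the 1.3 kcal/mol reflects how the differences scatter, not how accurate the harmonic treatment is.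

This pair's own difference changes by 0.5 kcal/mol between the two settings, within the rule's 1.3 kcal/mol; the 1,3-dioxolan-2-yl member stays the lower member, in electronic energy and in free energy.

How often such an estimate holds was counted on some computed cases of the class; for further cases it may hold less often.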